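Look with me at the groups on and next to the reacting atoms in this reaction: `COC(=O)C[C@:2]12[N:3]=[N:1][C@H:9]([N:4]=[N:7]1)[CH:6]=[C:5]2C>>COC(=O)C[c:2]1[n:3][n:1][cH:9][cH:6][c:5]1C.[N:4]#[N:7]`. As drawn, from left to right, this step is a retro-Diels-Alder loss of dinitrogen from the bicyclic adduct of an azine and an alkyne.

What do you have on the left? You have one bicyclic molecule with two bridgehead carbons, C2 and C9, linked by three bridges of two atoms each: N3 and N1, N7 and N4, C5 and C6, each pair drawn with a double bond. C2 carries a methylene group that leads on to a methyl ester group, and C9 carries a hydrogen. C5, next to C2, carries a methyl group, and C6, next to C9, carries a hydrogen.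

What stands on the right? There are two molecules: `COC(=O)C[c:2]1[n:3][n:1][cH:9][cH:6][c:5]1C`, a pyridazine whose six-membered ring runs C2, N3, N1, C9, C6, C5, and `[N:4]#[N:7]`, dinitrogen, made of N4 and N7.

Which bonds are gone? C2-N7 and N4-C9 break, and those are the two bonds the drawing loses. Which are new? As drawn, no bond joins two atoms that were apart on the left. The double bond N7-N4 becomes the triple bond of dinitrogen.

Reaction energies are differences between the separate, relaxed molecules of the two sides; the comparison is of electronic energies in the gas phase; both levels are run on one set of geometries, from B3LYP-D3(BJ)/def2-SVP. This step's reaction energy reads -64.6 kcal/mol at M06-2X/def2-TZVP and -62.6 kcal/mol at ωB97M-V/def2-TZVP; that is a shift of +2.0 kcal/mol. For this class (54 counted steps), the median shift is +2.0 kcal/mol, with eight of ten between +1.7 kcal/mol and +2.2 kcal/mol; among those counted, this step lies inside that span. For a further step of this class, add 2.0 kcal/mol to the value at M06-2X/def2-TZVP, and the result estimates that step's reaction energy at ωB97M-V/def2-TZVP, with a margin of 0.3 kcal/mol, that span's farthest reach from its median; the margin tells how well the one level can stand in for the other in this class, not how accurate either is. On this step -64.6 kcal/mol plus 2.0 kcal/mol gives -62.6 kcal/mol, which is the value computed at ωB97M-V/def2-TZVP to the tenth; if the 2.0 kcal/mol is left out, the gap comes to 2.0 kcal/mol.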